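Which bonds have to be made and broken? The labels in `c1coc([C:4]#[N+:8][CH-:9]/[CH:7]=[CH:10]\[CH3:6])c1>>c1coc(/[CH:4]=[N:8]/[CH:9]=[CH:7]\[CH:10]=[CH2:6])c1` name them: H6-C4 forms and H6-C6 breaks. The step drawn here, read from left to right, is a [1,6] shift of hydrogen from a methyl group, cis to the dipole on the far carbon of the vinyl group, to the nitrile carbon of a C-vinyl nitrile ylide, giving a 2-azatriene.

A sceptic checks the rest of the drawing next. C6 is the carbon of the methyl group that carries H6, and C4 is the nitrile carbon beside the furan ring. These two carbons are joined through C10, C7, C9 and N8. In the reactant N8 bears a positive formal charge and C9 a negative one; in the product both charges are gone. The drawing also demands a rearranged chain: C6-C10 rises to a double bond, C7-C9 rises to a double bond, C4-N8 drops to a double bond, and C10-C7 drops to a single bond.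

None of this says what the transfer of hydrogen costs. How high does the saddle point stand above the reactant end? What separates the two minima? And how much of each answer belongs to the level of theory?

The structures have to be settled first: the saddle point and the minima on both sides were optimised at B3LYP-D3(BJ)/def2-SVP, and each further level here is a single point on those same structures. Here the level is B3LYP-D3(BJ)/def2-SVP in the gas phase, energies are told in electronic energy and a barrier is measured from the minimum at the reactant end of the path, save where something else is named.

So what is the height of the saddle point? On the optimised structures the calculation gives a 10.6 kcal/mol barrier above the minimum at the reactant end of the path, in electronic energy at B3LYP-D3(BJ)/def2-SVP in the gas phase. For the two ends of the path there is a -16.6 kcal/mol reaction energy between the minima at the two ends of the path, in electronic energy at B3LYP-D3(BJ)/def2-SVP in the gas phase.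

Can a number from one level stand alone? The next level to ask has the same functional and a second basis set. Its single point brings an 11.5 kcal/mol barrier above the minimum at the reactant end of the path, in electronic energy at B3LYP-D3(BJ)/def2-TZVP//B3LYP-D3(BJ)/def2-SVP in the gas phase. For the two ends it brings a -18.2 kcal/mol reaction energy between the minima at the two ends of the path, in electronic energy at B3LYP-D3(BJ)/def2-TZVP//B3LYP-D3(BJ)/def2-SVP in the gas phase. Going from B3LYP-D3(BJ)/def2-SVP to B3LYP-D3(BJ)/def2-TZVP//B3LYP-D3(BJ)/def2-SVP, in electronic energy in the gas phase, moves the barrier, counted from the minimum at the reactant end of the path, by 0.9 kcal/mol: the two values count as about the same.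

One level remains, and it differs in functional and basis set at once. What does it give on the same structures? The calculation returns a 13.6 kcal/mol barrier above the minimum at the reactant end of the path, in electronic energy at M06-2X/6-311+G(d,p)//B3LYP-D3(BJ)/def2-SVP in the gas phase. Alongside it comes a -20.3 kcal/mol reaction energy between the minima at the two ends of the path, in electronic energy at M06-2X/6-311+G(d,p)//B3LYP-D3(BJ)/def2-SVP in the gas phase. Going from B3LYP-D3(BJ)/def2-SVP to M06-2X/6-311+G(d,p)//B3LYP-D3(BJ)/def2-SVP, in electronic energy in the gas phase, raises the barrier, counted from the minimum at the reactant end of the path, by 3.0 kcal/mol.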